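Look at the reactant before anything else: `C[C:7]1([CH:6]=[C:1]=[O:3])C=N[N:5]1N`. You see a ring of four atoms. C7 is a ring carbon with four partners: a methyl group, the ring nitrogen N5, a ring carbon that is doubly bonded to the second ring nitrogen, and the side chain that begins at C6. That side chain is a ketene, with C6 doubly bonded to C1 and C1 doubly bonded to O3. N5 carries an amino group outside the ring. Now the product, `C[c:7]1cn[n:5](N)[c:1](=[O:3])[cH:6]1`: a ring of six atoms in which C1 and C6 have become ring members and C1 still bears O3.

Which bonds must change? N5-C1 forms and N5-C7 breaks. As drawn, N5 leaves C7 and ends on C1, so the reacting atoms N5, C7, C6 and C1 make up a ring of four atoms at the transition state.

What would you say with the structures alone in front of you? A forecaster who saw no number reasoned that C1 of the ketene is electrophilic and that N5 has a lone pair to offer. It therefore expected the nitrogen to attack C1 as the opening event. The old link from N5 to the ring carbon should give way only once the new one is largely made. The forecaster pictured a path in two stages through one saddle point, an addition and then a ring opening. The saddle point was expected to lie between these events and to be central. The forecaster thought the ketene reactive and the step strongly driven, so it expected a moderate barrier, with some cost that it assumed for reaching C1 while N5 is still tied to C7.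

Now walk along the path with me. Two conventions come in here: unless something else is named, an energy here is an electronic energy at B3LYP-D3(BJ)/def2-SVP in the gas phase, and a barrier is counted from the minimum at the reactant end of the path, and bond orders are Wiberg bond orders in the IAO basis.

Keep your eye on the two bonds at N5. The calculation gives a point on the climb: 25% into the stretch of the path in which the bonds change, the electronic energy at B3LYP-D3(BJ)/def2-SVP in the gas phase stands at 10.9 kcal/mol above the minimum at the reactant end of the path; N5-C1 is 2.05 Å long (bond order 0.25), N5-C7 is 1.53 Å long (0.88).

Where does the top come? According to the calculation, the transition state comes at 76% of the stretch of the path in which the bonds change. On its position: the blind forecast that the transition state would be central holds: judged by how far the bond changes have come, the transition state is central.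

How high is that top? The calculation gives a barrier of 25.8 kcal/mol in electronic energy above the minimum at the reactant end of the path at B3LYP-D3(BJ)/def2-SVP in the gas phase. On the same geometries, the second level gives a barrier of 30.8 kcal/mol in electronic energy above the minimum at the reactant end of the path at ωB97M-V/def2-TZVP//B3LYP-D3(BJ)/def2-SVP in the gas phase. On the height: the blind forecast of 18.0 kcal/mol for the barrier in electronic energy above the minimum at the reactant end of the path at B3LYP-D3(BJ)/def2-SVP in the gas phase came out 7.8 kcal/mol too low.

Next, look at the same two bonds beyond the top, near the product end. The calculation finds that 97% into the stretch of the path in which the bonds change, the electronic energy at B3LYP-D3(BJ)/def2-SVP in the gas phase stands at 14.8 kcal/mol above the minimum at the reactant end of the path; N5-C1 is 1.51 Å long (bond order 0.89), N5-C7 is 2.21 Å long (0.06).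

Do the two bonds at N5 take turns? The calculation places two marks on the path: N5-C1 is half changed at 57% of the stretch of the path in which the bonds change, and N5-C7 is half changed at 76% of that stretch. On the sequence: the blind forecast that N5-C1 would change before N5-C7 along the path has the numbers leaning its way: they put N5-C1 ahead, though not by enough on every measure for a firm call.

And how many stages does the path have? On its shape: the forecast that the path would run in two stages does not hold: the path runs in one stage.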